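The question is which bonds change in `CC(C)(C)[C:3]#[N+:7][N-:5]C.Cl[C:8]#[CH:4]>>CC(C)(C)[c:3]1[n:7][n:5](C)[c:8](Cl)[cH:4]1` and how high the barrier of this step is.

C3-C4 and N5-C8 have to be made, and no bond has to be broken outright. C3-N7 drops to a double bond, and C4-C8 drops to a double bond; each is drawn as a triple bond in the reactants.

The structures show where these changes come from. One partner is a nitrile imine, a chain of three heavy atoms with C3, N7 and N5 in that sequence. C3 carries the tert-butyl group and is joined to N7 by the triple bond. N7 bears the formal positive charge. N5 bears the formal negative charge and the methyl group. The ends of this chain are C3 and N5.

The other partner is chloroacetylene, which has two carbon atoms joined by a triple bond. C8 carries the chlorine and C4 carries the hydrogen.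

Two ends of one partner meet two ends of the other, so a ring closes. The product as drawn fixes the orientation: C3 bonds to C4, and N5 bonds to C8. The chlorine therefore stands on the ring carbon next to the nitrogen with the methyl group, and C4 stands between C3 and C8 with its hydrogen. N7 lies between C3 and N5 and carries no substituent. The product is a pyrazole with the ring sequence C3, N7, N5, C8, C4, five atoms in all, and it bears no formal charges.

At the saddle point the reacting atoms form a ring of five atoms. The height of that saddle point cannot be read off the drawings, and it has to come from a calculation.

Energies are electronic, at B3LYP-D3(BJ)/def2-SVP; the barrier is counted from the complex of the two partners; each number in a solvent rests on single points at the gas-phase geometries and is set against the gas phase; 0.5 kcal/mol or less counts as about the same. In the calculation this cycloaddition has a barrier of 7.0 kcal/mol in the gas phase. With the conductor-like model, acetonitrile raises the barrier by 0.3 kcal/mol; toluene raises it by 0.2 kcal/mol: both count as about the same as in the gas phase. With SMD, acetonitrile raises the barrier by 0.2 kcal/mol; toluene raises it by 0.2 kcal/mol: both count as about the same as in the gas phase. For each solvent the two continuum models, the conductor-like one and SMD, give barriers within 0.5 kcal/mol of each other. The tert-butyl group on C3, the methyl group on N5 and the chlorine on C8 all stay on their atoms through the step. The charges are IAO charges. The labelled atoms are C3, N7 and N5 of the one partner and C4 and C8 of the other, the five ring atoms of the pyrazole as drawn, and at them C3-C4 and N5-C8 form and C3-N7 and C4-C8 drop to double bonds. The labelled atoms bear 0.16 e less charge, whatever its sign, at the transition state than at the reactant end of the path. Of every 100 steps computed alike whose labelled atoms bear over 0.10 e less charge, signs aside, at the transition state, acetonitrile in the conductor-like model lowers the barrier in 31, leaves it about the same in 36 and raises it in 33: this step is one of the 36 with about the same barrier; in SMD acetonitrile leaves this step's barrier about the same.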